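In `O[CH2:4][CH3:5].CC=[C:7]=[NH:8]>>O[CH:4]=[CH2:5].C/C=[CH:7]/[NH2:8]` the hydroxyl group sits on C4 of ethanol, which also bears H4 and one further hydrogen, and the neighbouring methyl carbon C5 bears H5 and two further hydrogens. In the ketenimine partner C7 is the central carbon of the chain: it has a double bond to N8, which bears one hydrogen, and a double bond to a carbon that bears the methyl group. In this step, as in every member of its class, a carbon-hydrogen bond forms, a hydrogen-nitrogen bond forms, two carbon-hydrogen bonds break, a carbon-carbon single bond becomes a double bond and a carbon-nitrogen double bond becomes a single bond; the members are steps that start from two molecules, all from a public data set and recomputed here. For the class it counts which bonds change and which of them share an atom, nothing else in the molecules; no member has more than 9 non-hydrogen atoms.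

Which hydrogens does ethanol give up? The two on neighbouring carbons: C4-H4 breaks at the carbon with the hydroxyl group, and C5-H5 breaks at the methyl carbon.

Which atoms of the partner receive them? C7-H4 forms at the central carbon, and N8-H5 forms at the nitrogen.

What happens between the heavy atoms? C4-C5 rises to a double bond, and C7-N8 drops to a single bond.

Which atoms make up the saddle point's ring? There the reacting atoms form a ring of six atoms: C4, H4, C7, N8, H5 and C5.

What is new in the products? Vinyl alcohol carries its hydroxyl group on the new double bond, at C4. The enamine, with its methyl and amino groups drawn trans, has C7 bearing the former H4 and N8 bearing two hydrogens.

Measured from the separated molecules, the two barriers share one level, B3LYP-D3(BJ)/def2-SVP, which also gave geometries and harmonic frequencies; each gas counts as ideal, 1 atm, 298.15 K; in this class two molecules meet at the saddle point. Three terms lead from the electronic barrier to the free energy of activation: zero-point energy, thermal enthalpy, and minus the temperature times the entropy, each as a change. For this step the calculation gives 39.7 kcal/mol in electronic energy and 49.1 kcal/mol in free energy: its correction is +9.4 kcal/mol. At the saddle point the two partners travel and tumble as one body; the free motion that is lost shows in the entropy term, +12.8 kcal/mol by itself. In the 43 steps counted for this class the median correction is +8.6 kcal/mol, four in five from +7.4 kcal/mol to +9.4 kcal/mol; this step's correction lies at the upper end of that range. With only the electronic barrier of a further step in hand: add 8.6 kcal/mol, keep 1.2 kcal/mol as margin; at least four of five counted steps lay inside. 39.7 kcal/mol plus 8.6 kcal/mol makes 48.3 kcal/mol; computed: 49.1 kcal/mol; the gap, 0.8 kcal/mol, lies inside the margin. With the geometries unchanged, a better level, ωB97M-V/def2-TZVP, gives this step an electronic barrier of 50.9 kcal/mol.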